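What could the forecaster see? It had the drawn structures and the list of bonds that change. It had no number from the calculation, neither an energy nor a length. I begin with the same drawing.

`CC(C)(C)O[C@](Oc1ccccc1)([N@@H+:4]1C[C@H](O)C[C@@H]1c1nc2cc(C(C)(C)C)ccc2[nH]1)[O-:6].c1c[nH:10][c:8](=[O:9])cc1>>c1(nc2c(ccc(c2)C(C)(C)C)[nH]1)[C@H]1C[C@H](C[N:4]1[C@](Oc1ccccc1)([OH:6])OC(C)(C)C)O.[n:10]1cccc[c:8]1[OH:9]`

The step is a proton relay by way of 2-pyridone which converts a zwitterionic tetrahedral adduct into the neutral form.

I read the left side. N4 carries H4 and a positive charge. O6 carries a negative charge. Both atoms sit on the same carbon, which also bears a tert-butoxy group and a phenoxy group. In the pyridone, H10 sits on N10, and O9 is double-bonded to C8. Now the right side. The former H10 sits on O6. The former H4 sits on O9. N4 is neutral, and N10 carries no hydrogen. I count two bonds that form, O6-H10 and H4-O9. I count two that break, N4-H4 and N10-H10. O9-C8 turns into a single bond.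

What did the forecaster make of this? It reasoned, mistakenly, that two opposite charges held at a short distance would be very unfavorable; the cost lies in separating the charges at all, and closeness lessens it. The forecaster judged that the alkoxide should remain a strong base. It thought the ammonium proton very acidic. It pictured the pyridone bridging the two charged ends in a compact cyclic arrangement. The forecaster reasoned that the barrier should rest on a shift of light atoms alone. The forecaster thought O6 pulling H10 off N10 would be the leading event. N10-H10 should therefore be clearly stretched at the saddle point. H4 should come over with no separate stop. N4-H4 should be only modestly elongated there, because its contact with O9 would lengthen it beforehand.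

Time for numbers. I need an energy now: counting starts at the path's first minimum, with gas-phase free energy (Grimme's treatment of low modes, at 298 K and 1 atm), where nothing else is named; in that minimum the molecules form a single complex. OrbMol v2 (a neural network potential) yielded both geometries and energies. Between the two sides I note a -0.7 kcal/mol reaction energy from start to end of the path, with the products together as one complex. Then the height of the step. The climb comes out as a barrier of 1.9 kcal/mol. The blind forecast of 2.5 kcal/mol for the barrier ended up 0.6 kcal/mol too high. The path began from one initial conformer.

Next the bonds. The new bond on O6 shows O6-H10 measuring 1.14 Å at the saddle beside O6-H10 at 1.00 Å at the path's end. The new bond on O9 shows H4-O9 at 1.39 Å in the transition structure beside H4-O9 at 1.00 Å at the end of the path. Bond orders are Wiberg values, from GFN2-xTB. On that scale I read an O6-H10 bond order of 0.52 at the transition state and an H4-O9 bond order of 0.27. For the two bonds on the other side of each proton I read an N4-H4 bond order of 0.62 and an N10-H10 bond order of 0.34. The carbon-oxygen bond of the pyridone shows an O9-C8 bond order of 1.36.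

Now the two bonds that break, by length. On N4 I find N4-H4 of length 1.05 Å at the reactant end of the path and N4-H4 measuring 1.14 Å at the saddle. The guess of 1.13 Å for N4-H4 proved 0.01 Å too short. On N10 I find an N10-H10 separation of 1.05 Å at the path's reactant end and N10-H10 measuring 1.36 Å at the transition state. The forecast of 1.27 Å for N10-H10 ended up 0.09 Å too short. The potential mimics ωB97M-V with def2-TZVPD. The energy of the saddle point was lowered by three tenths of a kcal/mol, a correction fitted to DFT on like steps.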